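A: Start from the reactant, `N1[C@@H]([C:6]#[C:3][CH2:7][OH:9])[CH2:1]1`. An aziridine ring carries an alkyne on one ring carbon. The alkyne is C6 and C3, and C3 holds the methylene C7 with the hydroxyl oxygen O9. The other ring carbon, C1, carries H1.

B: And the products?

A: `[CH2:7]=[C:3]=[C:6]1[C@H:1]2N[C@@H]12` and water, `[OH2:9]`. C6-C1 forms and closes a second three-membered ring onto the aziridine. C1-H1 breaks. O9-H1 forms. O9-C7 breaks, and the oxygen leaves as water.

B: What happens to the carbon chain?

A: C3-C6 drops to a double bond and C7-C3 rises to a double bond. The propargylic unit becomes an allene that ends in the methylene C7.

B: Four bonds made or broken in the same step. What shape does the saddle point take?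

A: The reacting atoms C1, H1, O9, C7, C3 and C6 form a ring of six atoms there.

B: How high is the barrier, and how much does that number move when the level changes?

A: The convention comes before any energy: what follows is electronic energy at B3LYP-D3(BJ)/def2-SVP in the gas phase wherever nothing else is named, with each barrier counted from the minimum at the reactant end of the path. The saddle point and both minima were optimised at B3LYP-D3(BJ)/def2-SVP, and the other levels are single points on those structures.

B: Then give me the value at the geometry's own level.

A: The calculation gives a barrier in electronic energy above the minimum at the reactant end of the path at B3LYP-D3(BJ)/def2-SVP in the gas phase that comes to 85.6 kcal/mol.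

B: And where does the path end?

A: For the allene plus water the calculation gives a reaction energy in electronic energy between the minima at the two ends of the path at B3LYP-D3(BJ)/def2-SVP in the gas phase that comes to 39.4 kcal/mol.

B: Take the dispersion term away. What is left?

A: The calculation then gives a barrier in electronic energy above the minimum at the reactant end of the path at B3LYP/def2-SVP//B3LYP-D3(BJ)/def2-SVP in the gas phase that comes to 87.7 kcal/mol.

B: So what does the term do here?

A: For this saddle point, at B3LYP-D3(BJ)/def2-SVP, in electronic energy, the D3(BJ) dispersion term lowers the barrier, counted from the minimum at the reactant end of the path, by 2.2 kcal/mol.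

B: And the reaction energy at that level?

A: The result is a reaction energy in electronic energy between the minima at the two ends of the path at B3LYP/def2-SVP//B3LYP-D3(BJ)/def2-SVP in the gas phase that comes to 39.9 kcal/mol.

B: Now the remaining level. What barrier does it give?

A: There the calculation gives a barrier in electronic energy above the minimum at the reactant end of the path at M06-2X/def2-TZVP//B3LYP-D3(BJ)/def2-SVP in the gas phase that comes to 93.3 kcal/mol.

B: What is the reaction energy there?

A: The calculation gives a reaction energy in electronic energy between the minima at the two ends of the path at M06-2X/def2-TZVP//B3LYP-D3(BJ)/def2-SVP in the gas phase that comes to 38.5 kcal/mol.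

B: And the barrier's shift against the geometry's own level?

A: For this step, set against B3LYP-D3(BJ)/def2-SVP, M06-2X/def2-TZVP//B3LYP-D3(BJ)/def2-SVP raises the barrier, counted from the minimum at the reactant end of the path, by 7.7 kcal/mol, both in electronic energy in the gas phase.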